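Read from the drawn structures, the case is an addition of methanol, `CO`, across the ends of a chain of four atoms in `[H]/N=C/N=N\C`. In the labelled form `[H]/[N:2]=[CH:8]/[N:9]=[N:6]\C` the chain runs from N2, an imine nitrogen that carries one hydrogen, through the carbon C8 with its single hydrogen, to N9 and then to N6, which carries a methyl group. The alcohol, `C[OH:4]`, brings the oxygen O4, itself bound to a methyl group, and the hydrogen H4.

The product `C[N:6](/[N:9]=[CH:8]\[NH2:2])[O:4]C` tells which bonds must change. O4-H4 breaks. N2-H4 forms at one end of the chain, which turns N2 into an amino nitrogen, and N6-O4 forms at the other end, which leaves N6 with a methyl and a methoxy group. Within the chain the drawn double bonds move by one position: N6-N9 drops to a single bond, C8-N9 rises to a double bond, and N2-C8 drops to a single bond. At the saddle point the reacting atoms form a ring of six atoms, namely N2, C8, N9, N6, O4 and H4.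

What the drawing leaves open is the energy. How high is the barrier of this step, and how does the number differ when other levels of theory are evaluated as single points on the same set of optimised geometries? For what comes next, the level is B3LYP-D3(BJ)/def2-SVP in the gas phase and the energies are given in electronic energy, unless something else is named; a barrier is counted from the separated molecules. The optimisation itself places the saddle point at a barrier in electronic energy above the separated molecules at B3LYP-D3(BJ)/def2-SVP in the gas phase that comes to 8.7 kcal/mol.

Three series of single points come next, each taken in turn. The opening series yields a barrier in electronic energy above the separated molecules at B3LYP/def2-SVP//B3LYP-D3(BJ)/def2-SVP in the gas phase that comes to 13.1 kcal/mol. Next in the series comes a barrier in electronic energy above the separated molecules at M06-2X/def2-TZVP//B3LYP-D3(BJ)/def2-SVP in the gas phase that comes to 22.9 kcal/mol. The remaining series returns a barrier in electronic energy above the separated molecules at ωB97M-V/def2-TZVP//B3LYP-D3(BJ)/def2-SVP in the gas phase that comes to 22.3 kcal/mol.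

The shifts are told in the same order. Set against B3LYP-D3(BJ)/def2-SVP, B3LYP/def2-SVP//B3LYP-D3(BJ)/def2-SVP raises the barrier, counted from the separated molecules, by 4.5 kcal/mol, both in electronic energy in the gas phase. Set against B3LYP-D3(BJ)/def2-SVP, M06-2X/def2-TZVP//B3LYP-D3(BJ)/def2-SVP raises the barrier, counted from the separated molecules, by 14.2 kcal/mol, both in electronic energy in the gas phase. Set against B3LYP-D3(BJ)/def2-SVP, ωB97M-V/def2-TZVP//B3LYP-D3(BJ)/def2-SVP raises the barrier, counted from the separated molecules, by 13.6 kcal/mol, both in electronic energy in the gas phase.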